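Which bonds does the step `C[c:4]1nc[cH:9][n:7][n:5]1.Cl[C:3]#[CH:8]>>C[c:4]1nc[cH:9][cH:8][c:3]1Cl.[N:7]#[N:5]` make and break, what sits at the reacting atoms, and what becomes of its computed barrier? C4-C3 and C9-C8 have to be made, and C4-N5 and N7-C9 have to be broken. As drawn, from left to right, this step is a Diels-Alder reaction of a triazine or pyridazine with an alkyne in which dinitrogen leaves in the same kinetic step. From the saddle point the path followed at this level leads down to the aromatic ring and dinitrogen and passes the bicyclic adduct's geometry without stopping at a minimum. The six-membered ring of the triazine `C[c:4]1nc[cH:9][n:7][n:5]1` runs from C4 to N5, from N5 to N7 and from N7 to C9; its other two ring atoms are a carbon bearing hydrogen, bonded to C9, and a nitrogen, which closes the ring at C4. C4 carries a methyl group, C9 carries a hydrogen, and N5 and N7 carry no substituent. The alkyne `[CH:8]#[C:3]Cl` has chlorine on C3 and hydrogen on C8. C3 bonds to C4 and C8 bonds to C9, and chlorine and the methyl group stand on neighbouring ring carbons in the pyridine `C[c:4]1nc[cH:9][cH:8][c:3]1Cl`. C3-C8, a triple bond in the alkyne, is a ring bond in that product. N5 and N7 leave the ring as `[N:7]#[N:5]`, in which N5-N7 is a triple bond.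

Each barrier stands above the separated molecules; no structure was relaxed in a solvent model: each such model acts on the gas-phase geometries as they are; the level is B3LYP-D3(BJ)/def2-SVP throughout, and the kind of energy is electronic. For this step a barrier of 21.7 kcal/mol in a conductor-like polarizable continuum model of acetonitrile stands beside one of 22.0 kcal/mol in the SMD (solvation model based on density) continuum model of acetonitrile: a change of +0.3 kcal/mol. Among the steps counted for the class, 208 in all, the same change of model shifts the barrier by +0.9 kcal/mol in the median, and by +0.4 kcal/mol to +1.4 kcal/mol in eight of ten; this step belongs to those counted and lies below that span. For a further step that belongs to this class, the estimate of the barrier in the SMD model of acetonitrile is the value in the conductor-like model of acetonitrile plus 0.9 kcal/mol; that estimate has a margin of 0.5 kcal/mol, the farthest that the span runs from its median; the margin is as wide as the shift scatters in the class and says nothing of a model's accuracy; with 0.5 kcal/mol of margin on 0.9 kcal/mol, eight cases of ten share the sign of the shift, while its size runs from +0.4 kcal/mol to +1.4 kcal/mol. On the present step 21.7 kcal/mol plus 0.9 kcal/mol comes out at 22.6 kcal/mol; the calculation in the SMD model of acetonitrile gives 22.0 kcal/mol, a distance of 0.6 kcal/mol, outside the margin; had nothing been added, only 0.3 kcal/mol would lie between the two: this step is served better without the rule.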